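Which bonds have to be made and broken in `C[C:9](=O)[O:7]/[CH:5]=[CH:8]\[CH:6]=[N:4]\C1CCCC1>>C[C:9](=O)[N:4](C1CCCC1)/[CH:6]=[CH:8]\[CH:5]=[O:7]`, and what are the molecules on its two sides?

The bond N4-C9 forms and the bond O7-C9 breaks. As drawn, from left to right, this step is a 1,5-shift of an acyl group from oxygen to nitrogen.

The reactant `C[C:9](=O)[O:7]/[CH:5]=[CH:8]\[CH:6]=[N:4]\C1CCCC1` is an ester of acetic acid, with O7 as its single-bonded oxygen. O7 stands on C5, and C5 is doubly bonded to C8. C8 is singly bonded to C6, the carbon of an imine, and C6 is doubly bonded to N4. Each of these three chain carbons carries one hydrogen. N4 bears a cyclopentyl group, a ring of five carbons attached through one of them. The acyl carbon C9 carries a methyl group and a doubly bonded oxygen.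

The product `C[C:9](=O)[N:4](/[CH:6]=[CH:8]\[CH:5]=[O:7])C1CCCC1` is an amide with an aldehyde at the far end of its chain. N4 has three carbon partners, namely C9, C6 and the ring carbon, and bears no hydrogen. Along the chain, N4-C6 drops to a single bond, C6-C8 rises to a double bond, C8-C5 drops to a single bond and C5-O7 rises to a double bond. C5 is the aldehyde carbon, and O7 is its oxygen.

The comparison is of electronic energies in the gas phase; reaction energies are differences between the reactant and the product, each at its lowest located minimum; both levels are run on one set of geometries, from B3LYP-D3(BJ)/def2-SVP. This step's reaction energy is -4.8 kcal/mol at B3LYP-D3(BJ)/def2-SVP and -3.4 kcal/mol at B3LYP-D3(BJ)/def2-TZVP: a shift of +1.4 kcal/mol. In this class, with 156 steps counted, the same change of level shifts the reaction energy by +1.5 kcal/mol in the median, by +0.6 kcal/mol to +2.4 kcal/mol in eight of ten; this step, one of those counted, lies inside that span. On a further step of the class, the class's rule gives that step's reaction energy at B3LYP-D3(BJ)/def2-TZVP as the one at B3LYP-D3(BJ)/def2-SVP plus 1.5 kcal/mol; 0.9 kcal/mol is the margin (how far that span reaches from its median); the margin is on the shift between the two levels alone, not on how accurate either level is. For this step the rule yields -4.8 kcal/mol plus 1.5 kcal/mol, that is -3.3 kcal/mol; the value computed at B3LYP-D3(BJ)/def2-TZVP is -3.4 kcal/mol; the two values lie 0.1 kcal/mol apart, inside the margin.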